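The bonds that have to be made and broken are read from the labelled reaction `Fc1cccc([C@@H:4]2[CH:9]=[CH:8][CH2:1][CH:11]=[CH:7]2)c1>>Fc1cccc(-[c:4]2[cH:9][cH:8][cH:1][cH:11][cH:7]2)c1.[H][H]`. The step drawn here, read from left to right, is a loss of dihydrogen from a cyclohexa-1,4-diene to an arene. H4-H1 is the new bond, and it makes up the whole of the smaller product, dihydrogen. Its two hydrogens come from separate ring carbons: C4-H4 breaks at one carbon and C1-H1 at the other. The reactant is a six-membered carbocycle in which C4 and C1 stand opposite each other, joined on one side through C9 and C8 and on the other through C7 and C11. C9-C8 and C11-C7 are its two double bonds, which places C4 and C1 each between two alkene carbons. C4 carries H4 and a fluorophenyl ring, with the fluorine meta to the link between the rings. C1 is a methylene carbon, carrying H1 and one further hydrogen. On the product side the six-membered ring is a benzene ring, and the molecule is a fluorobiphenyl. C4 there bears the fluorophenyl ring and no hydrogen, and C1 is an arene carbon with one hydrogen. C4-C9, C4-C7, C8-C1 and C1-C11, drawn single in the reactant, gain double-bond character, while C9-C8 and C11-C7 lose double-bond character. A reaction energy is the difference between the separate, relaxed molecules of the two sides; the comparison is of electronic energies in the gas phase; both levels are run on one set of geometries, from B3LYP-D3(BJ)/def2-SVP. This step's reaction energy reads -7.0 kcal/mol at B3LYP/def2-SVP and -5.2 kcal/mol at B3LYP-D3(BJ)/def2-SVP, a shift of +1.8 kcal/mol. Among the 117 steps counted for this class, the same change of level shifts the reaction energy by +1.3 kcal/mol in the median, by +1.2 kcal/mol to +1.9 kcal/mol in eight of ten; this step, one of those counted, lies inside that span. Given a further step of the class, the estimate of the reaction energy at B3LYP-D3(BJ)/def2-SVP is the value at B3LYP/def2-SVP plus 1.3 kcal/mol, allowing 0.6 kcal/mol, as far as that span reaches from the median; it is the shift's spread that the margin measures: how near either level comes to the true value is another matter. Applied to this step, the rule turns -7.0 kcal/mol into -5.7 kcal/mol (plus 1.3 kcal/mol), where B3LYP-D3(BJ)/def2-SVP gives -5.2 kcal/mol; the two values lie 0.5 kcal/mol apart, inside the margin.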